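`C[SiH:3](C)[O:7]/[CH:8]=[CH:6]\[C:1](C1OCCO1)=[O:5]`

Start with the silicon, everyone. Si3 carries two methyl groups and one hydrogen, and it is bonded to O7. O7 sits on C8, C8 is double-bonded to C6, and C6 is joined to C1. C6 and C8 each carry one hydrogen. C1 is a carbonyl carbon with O5 as its oxygen, and it also bears a ring. That ring is five-membered and holds two oxygen atoms. Now count along the chain O7, C8, C6, C1, O5: you have five atoms, with an oxygen at each end.

Write the reaction out: `C[SiH:3](C)[O:7]/[CH:8]=[CH:6]\[C:1](C1OCCO1)=[O:5]>>C[SiH:3](C)[O:5]/[C:1](C1OCCO1)=[CH:6]\[CH:8]=[O:7]`.

As drawn, from left to right, this step is a 1,5-shift of a silyl group between the two oxygens of a silyl enol ether of a 1,3-dicarbonyl compound.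

Which bonds must change? Read the two sides against each other. On the right, Si3 sits on O5, so O5-Si3 forms and O7-Si3 breaks. C8 is now an aldehyde carbon: C8-O7 rises to a double bond and C6-C8 drops to a single bond. C1-C6 rises to a double bond, and O5-C1 drops to a single bond.

You need two conventions for the walk along the path. For energies, energies are given in electronic energy at B3LYP-D3(BJ)/def2-SVP in the gas phase, unless something else is named, and a barrier is counted from the minimum at the reactant end of the path. For bonds, the bond orders are of Wiberg's kind, in the IAO basis.

Keep your eye on Si3 and its two oxygens, O5 and O7. 26% into the stretch of the path in which the bonds change, the electronic energy at B3LYP-D3(BJ)/def2-SVP in the gas phase stands at 4.7 kcal/mol above the minimum at the reactant end of the path; O5-Si3 is 2.21 Å long (bond order 0.23), O7-Si3 is 1.79 Å long (0.61).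

Where does the transition state lie? The transition state lies at 48% of the stretch of the path in which the bonds change. Judged by how far the bond changes have come, the transition state is central.

How high is the climb? The calculation finds a 7.6 kcal/mol barrier in electronic energy above the minimum at the reactant end of the path at B3LYP-D3(BJ)/def2-SVP in the gas phase. Right beside it stands a 7.6 kcal/mol barrier in electronic energy above the minimum at the reactant end of the path at ωB97M-V/def2-TZVP//B3LYP-D3(BJ)/def2-SVP in the gas phase.

Do O5-Si3 and O7-Si3 change together or one after the other? O5-Si3 reaches half of its change at 42% of the stretch of the path in which the bonds change, and O7-Si3 reaches half of its change at 59% of that stretch.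

How many stages are there? The path has a single stage.

Now go back to Si3 and look again at O5 and O7. 100% into the stretch of the path in which the bonds change, the electronic energy at B3LYP-D3(BJ)/def2-SVP in the gas phase stands at 0.4 kcal/mol below the minimum at the reactant end of the path; O5-Si3 is 1.73 Å long (bond order 0.68), O7-Si3 is 2.68 Å long (0.07). For the whole step, the calculation gives a -2.0 kcal/mol reaction energy in electronic energy between the minima at the two ends of the path at B3LYP-D3(BJ)/def2-SVP in the gas phase.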